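A: Start from the drawing, `C[Si](C)(C)[CH2:8]/[CH:6]=[CH:2]\[CH:7]=[CH2:3]`. C8 carries the trimethylsilyl group, two hydrogens, one of them H8, and the chain. From C8 the chain runs through C6, C2 and C7 to the terminal methylene C3. The double bonds are drawn at C6-C2 and C7-C3.

B: And the product?

A: `C[Si](C)(C)/[CH:8]=[CH:6]/[CH:2]=[CH:7]\[CH3:3]`. The former H8 now sits on C3, which has become a methyl group, while the silyl group stays on C8.

B: Then go through the bonds.

A: H8-C8 breaks. H8-C3 forms. C8-C6 rises to a double bond, and so does C2-C7. C6-C2 drops to a single bond, and so does C7-C3. That is six bonds changing, and no atom outside H8 and the five carbons takes part.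

B: Same atoms on both sides, same count of double bonds, with the silicon moved from an allylic carbon to a vinylic one. How high is the climb, and what is left over at the end?

A: A convention comes before any energy: the level is B3LYP-D3(BJ)/def2-SVP in the gas phase and the energies are given in electronic energy, unless something else is named; a barrier is counted from the reactant at its lowest located minimum. For the climb the calculation gives a 37.1 kcal/mol barrier in electronic energy above the reactant at its lowest located minimum at B3LYP-D3(BJ)/def2-SVP in the gas phase. Across the step it gives a reaction energy of -0.6 kcal/mol in electronic energy between the separate, relaxed molecules of the two sides at B3LYP-D3(BJ)/def2-SVP in the gas phase.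

B: The geometries stay as optimised there, and every other level is a single point on them. How much does the barrier move? Keep the functional and take the other small basis set.

A: That gives a 37.8 kcal/mol barrier in electronic energy above the reactant at its lowest located minimum at B3LYP-D3(BJ)/6-31G(d)//B3LYP-D3(BJ)/def2-SVP in the gas phase. Against the starting value, going from B3LYP-D3(BJ)/def2-SVP to B3LYP-D3(BJ)/6-31G(d)//B3LYP-D3(BJ)/def2-SVP, in electronic energy in the gas phase, moves the barrier, counted from the reactant at its lowest located minimum, by 0.8 kcal/mol, which counts as about the same.

B: And the same basis set with the dispersion term left off?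

A: The calculation then gives a 38.0 kcal/mol barrier in electronic energy above the reactant at its lowest located minimum at B3LYP/6-31G(d)//B3LYP-D3(BJ)/def2-SVP in the gas phase. Here going from B3LYP-D3(BJ)/def2-SVP to B3LYP/6-31G(d)//B3LYP-D3(BJ)/def2-SVP, in electronic energy in the gas phase, moves the barrier, counted from the reactant at its lowest located minimum, by 0.9 kcal/mol, which counts as about the same. The reaction energy moves too, and the calculation gives a reaction energy of -3.8 kcal/mol in electronic energy between the separate, relaxed molecules of the two sides at B3LYP/6-31G(d)//B3LYP-D3(BJ)/def2-SVP in the gas phase.

B: Now the other functional.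

A: For that one, going from B3LYP-D3(BJ)/def2-SVP to M06-2X/6-31G(d)//B3LYP-D3(BJ)/def2-SVP, in electronic energy in the gas phase, raises the barrier, counted from the reactant at its lowest located minimum, by 2.7 kcal/mol. Across the step it gives a reaction energy of -1.1 kcal/mol in electronic energy between the separate, relaxed molecules of the two sides at M06-2X/6-31G(d)//B3LYP-D3(BJ)/def2-SVP in the gas phase.

B: That leaves the triple-zeta basis set with the original functional. What does it give?

A: Across the step it yields a reaction energy of -0.6 kcal/mol in electronic energy between the separate, relaxed molecules of the two sides at B3LYP-D3(BJ)/def2-TZVP//B3LYP-D3(BJ)/def2-SVP in the gas phase. For the climb the calculation gives a 38.4 kcal/mol barrier in electronic energy above the reactant at its lowest located minimum at B3LYP-D3(BJ)/def2-TZVP//B3LYP-D3(BJ)/def2-SVP in the gas phase.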